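How high is the barrier when a nickel alkyl that carries a furan ring hands a hydrogen to the metal? The drawing sets out the case.

`[Ni:1]([Br:2])(<-[C:3]1N(C)C(=C(N1C)C)C)[CH2:4][CH2:6]c1ccc(o1)/C=C(\C#N)C(NCc1ccc(OC)cc1)=O>>[NiH:1]<-1(<-[C:3]2N(C(C)=C(C)N2C)C)([Br:2])<-[CH:6](c2oc(/C=C(/C(=O)NCc3ccc(cc3)OC)C#N)cc2)=[CH2:4]1`

As drawn, the step is a beta-hydride elimination at nickel. At the start Ni1 carries a tetramethyl imidazolylidene carbene and bromide. The origin of both energies and geometries is OrbMol v2, which is a neural network potential. The drawing omits it, but at the start H6 and C6 are already held by Ni1, an agostic contact. In the drawing Ni1-H6 forms while C6-H6 breaks; C6 joins Ni1 as part of the bound alkene. The furan ring sits on C6, and its other carbon next to the ring oxygen carries an alkene arm. The outer alkene carbon of that arm holds a nitrile and an amide, and the amide nitrogen bears a methoxybenzyl group.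

The forecaster was given the drawing, the kind of step, the method and a note on the starting form, but no number. The forecaster read the start as a neutral nickel alkyl, electron-poor with few true ligands, in which the contact from C6-H6 already filled the open site. It reasoned that much of the approach of H6 to Ni1 had been paid for, which left a short slide of H6 onto the metal while C4-C6 tightened towards a double bond, and it looked for a small barrier. It took the strongly donating carbene across from C4 to weaken Ni1-C4 and help the alkyl slip into a side-on alkene, and it judged the place across from the weak donor bromide a comfortable one for a hydride. The furan ring on C6 seemed to weaken C6-H6, and the conjugated arm with its acceptors promised an alkene that took electrons back from nickel well, gains it set against a slight hindrance from the bulk of the ring. It judged that trading a carbon-hydrogen bond and a metal-carbon bond for a metal hydride and a pi bond was mildly uphill from an agostic alkyl. It placed the saddle point late, with the nickel-hydrogen bond almost formed.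

The calculation answers these points in turn, beginning with the electronic state and the bonds at the metal. All three points were computed with paired spins, as a singlet. Ni1-H6 is 1.67 Å at the start, 1.44 Å at the saddle and 1.43 Å at the end. On Ni1-H6 in the transition state the forecaster gave 1.48 Å, which is 0.04 Å too long. At the start C6-H6 is 1.19 Å, and at the start Ni1-C6 stands at 2.09 Å. The angle C6-H6-Ni1 is 92° at the start. The saddle-point length of C6-H6 is left out, as the method fixes it less well. The remaining bonds follow the alkyl on its way to the alkene. At the start Ni1-C4 is 1.89 Å, at the saddle point 2.02 Å. C4-C6 runs from 1.49 Å at the start to 1.40 Å in the transition state and to 1.37 Å at the end. Ni1-C3 is 1.96 Å at the start, 1.91 Å in the transition state and 1.87 Å at the end. At the start Ni1-Br2 is 2.29 Å, at the saddle point 2.35 Å, at the end 2.39 Å. On Ni1, C4 lies opposite C3 at the start and the former H6 opposite Br2 at the end, and no rearranged form was calculated.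

The energies come next. OrbMol v2 was fitted to ωB97M-V/def2-TZVPD, and a small network taught at this level on similar steps corrected its electronic energies. Electronic energies include no zero-point energy, while a hydrogen moves in this step. The measure is gas-phase electronic energy, from the starting minimum. The calculation places on this step a 4.7 kcal/mol barrier. One starting conformer underlies the barrier. The guess for the barrier, 6.0 kcal/mol, turned out 1.3 kcal/mol too high. The step ends 3.3 kcal/mol above its start. On the end minus the start the forecaster named 3.0 kcal/mol, which is 0.3 kcal/mol too low. One barrier of the step, forward or back, lies near the method's error. The reverse barrier stays below one kcal/mol once zero-point energy is added.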